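`COC1C[O:6][CH2:7]1`

Three atoms make the ring where everything happens: C7, H7a and H7b. At the saddle point these reacting atoms close a ring of three. I start there and work outward.

The reactant is `COC1COC1`, with labels `COC1C[O:6][CH2:7]1`. It is an oxetane that carries a methoxy group. C7 is a ring methylene carbon. It sits next to the ring oxygen O6 and holds both H7a and H7b.

What has to happen? I read it off the drawn reaction, `COC1C[O:6][CH2:7]1>>CO[C@@H]1C[O+:6]=[C-:7]1.[H][H]`. C7-H7b breaks. C7-H7a breaks. H7b-H7a forms. Both hydrogens leave one and the same carbon, and they leave as a pair, `[H][H]`. I commit to that: a loss of dihydrogen from a single carbon.

What stays? The four-membered ring stays, as `CO[C@H]1[C-:7]=[O+:6]C1`. C7 now bears no hydrogen at all. The drawing gives it a negative formal charge and gives O6 a positive one. C7-O6 rises to a double bond in the drawing. The methoxy group is untouched.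

Now I need energies, and a convention for them. In what I write next, barriers are counted from the minimum at the reactant end of the path; unless something else is named they are given in electronic energy, in the gas phase, at B3LYP-D3(BJ)/def2-SVP. That is also the level at which the saddle point and the minima on both sides were optimised. Every other level is a single point on those geometries.

My questions are plain. How much does the barrier move when I change the level? Which way does it move each time? I hold off on the barriers themselves and take the shifts one level after another.

I begin by taking away the dispersion term and keeping the basis set. The calculation gives that going from B3LYP-D3(BJ)/def2-SVP to B3LYP/def2-SVP//B3LYP-D3(BJ)/def2-SVP, in electronic energy in the gas phase, moves the barrier, counted from the minimum at the reactant end of the path, by 0.6 kcal/mol, which counts as about the same.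

Next I change both the functional and the basis set. Here the calculation gives that going from B3LYP-D3(BJ)/def2-SVP to M06-2X/def2-TZVP//B3LYP-D3(BJ)/def2-SVP, in electronic energy in the gas phase, raises the barrier, counted from the minimum at the reactant end of the path, by 6.2 kcal/mol.

One level remains, on the same triple-zeta basis set. For it the calculation gives that going from B3LYP-D3(BJ)/def2-SVP to ωB97M-V/def2-TZVP//B3LYP-D3(BJ)/def2-SVP, in electronic energy in the gas phase, raises the barrier, counted from the minimum at the reactant end of the path, by 3.4 kcal/mol.

The shifts are down. How high is the barrier itself at each level, taken in that same order? The calculation gives the answer for this loss of dihydrogen from C7: on the geometries optimised at B3LYP-D3(BJ)/def2-SVP, the saddle point's and those of the minima on both sides, the barrier in electronic energy above the minimum at the reactant end of the path in the gas phase comes to 88.3 kcal/mol at B3LYP-D3(BJ)/def2-SVP, 88.9 kcal/mol at B3LYP/def2-SVP, 94.6 kcal/mol at M06-2X/def2-TZVP and 91.7 kcal/mol at ωB97M-V/def2-TZVP.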